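On seeing the structures, the forecaster thought of an alkane carbon-hydrogen bond being added across a five-membered ring with two nitrogen atoms. The reaction is `C[CH3:9].C[c:4]1[n:5][cH:2][nH][cH:7]1>>C[C:4]1=[N:5][CH:2]([CH2:9]C)N[CH2:7]1`. As drawn, C9-H9 breaks, C2-C9 forms at the ring carbon between the two nitrogen atoms, and C7-H9 forms at the ring carbon beyond the nitrogen that bears a hydrogen. To fix the names, partner A is `C[CH3:9]`, which bears H9 and C9, and partner B is `C[c:4]1[cH:7][nH][cH:2][n:5]1`, which bears C2, C4, N5 and C7.

The forecaster reasoned that nothing in the structures would ease this step. It thought that the carbon-hydrogen bond of the alkane should be strong and unpolarised, and that the methyl group on C9 would stabilise the developing character at that carbon only weakly. The methyl group on C4 was mistakenly thought to be remote from the reacting centres, though C4 is bonded directly to C7. The forecaster argued that the cyclic stabilisation of the ring would have to be given up before the new sigma bonds could repay it. It reasoned that the small cyclic arrangement of the reacting atoms would force a bent hydrogen transfer. The forecaster concluded that the barrier should be very large. The forecaster judged that the reaction should cost some energy overall, and it inferred that the transition state would be central. It pictured the carbon-carbon contact as still long there, and it expected the hydrogen to sit about midway between its two carbons.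

The geometry of the saddle point comes first, beginning with the migrating hydrogen. The bond that it leaves is described by C9-H9 at 1.10 Å at the reactant end of the path and then by C9-H9 at 1.66 Å at the transition state. The optimised saddle point has C7-H9 at 1.29 Å, and the same bond ends as C7-H9 at 1.10 Å at the product end of the path. The blind forecast of 1.50 Å for C7-H9 at the transition state came out 0.21 Å too long. The carbon-carbon contact appears as C2-C9 at 2.31 Å, and the finished adduct has C2-C9 at 1.52 Å at the product end of the path. For this distance, the blind forecast of 2.20 Å for C2-C9 at the transition state came out 0.11 Å too short, which counts as a hit.

How far has each bond come at that point? A convention is needed for this question: the charges are IAO charges and the bond orders are of Wiberg's kind, in the IAO basis, at B3LYP-D3(BJ)/def2-SVP. By this count C9-H9 has made 67% of its change in bond order at the transition state, and C7-H9 has made 63% of its change in bond order. For the carbon-carbon bond, C2-C9 has made 40% of its change in bond order. Between the two forming bonds, C7-H9 is further along than C2-C9 at the transition state. Across the set, the three forming and breaking bonds have made 57% of their change in bond order on average at the transition state. As to where the saddle point lies, the blind forecast that the transition state would be central holds: the saddle point is central.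

The energy remains, and its convention is stated once: what follows is electronic energy at ωB97M-V/def2-TZVP on geometries from B3LYP-D3(BJ)/def2-SVP in the gas phase wherever nothing else is named, with each barrier counted from the separated molecules. The cost can be split between the two molecules, and the 62.3 kcal/mol of electronic energy to distort partner A, the 35.7 kcal/mol of electronic energy to distort partner B and the electronic interaction energy of -28.3 kcal/mol between them add up to the barrier of 69.7 kcal/mol in electronic energy above the separated molecules at B3LYP-D3(BJ)/def2-SVP in the gas phase. In this split the electronic distortion energy of partner A at B3LYP-D3(BJ)/def2-SVP in the gas phase, 62.3 kcal/mol, is larger than that of partner B, 35.7 kcal/mol. A second functional on the same structures yields a 74.5 kcal/mol barrier in electronic energy above the separated molecules at M06-2X/def2-TZVP//B3LYP-D3(BJ)/def2-SVP in the gas phase. The reference value is a 73.0 kcal/mol barrier in electronic energy above the separated molecules at ωB97M-V/def2-TZVP//B3LYP-D3(BJ)/def2-SVP in the gas phase. Against that number, the blind forecast of 80.0 kcal/mol for the barrier in electronic energy above the separated molecules at ωB97M-V/def2-TZVP//B3LYP-D3(BJ)/def2-SVP in the gas phase came out 7.0 kcal/mol too high.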